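Which bonds have to be made and broken in `CCCC(=O)[N:1]=[S@:7](C)[CH2:5][C:4](C)=[CH2:3]>>CCCC(=O)[N:1]([CH2:3][C:4](C)=[CH2:5])[S:7]C`, and what does each side of this step carry at its reacting atoms?

As drawn, from left to right, this step is a [2,3] rearrangement of an allyl sulfilimine to an N-allyl sulfenamide.

The bond to be made is C3-N1, and the bond to be broken is C5-S7. The reactant is a single molecule, a sulfilimine, with no formal charge drawn on any atom. Its sulfur S7 carries a methyl group, the methylene carbon C5 and, through a drawn double bond, N1. That sulfur is drawn as a stereocentre. N1 carries a butanoyl group through the carbonyl carbon. C5 is joined to C4, which bears a methyl group and a double bond to the methylene end C3.

The product is again a single molecule, a sulfenamide, in which N1 bears C3 and S7 beside its butanoyl group. The nitrogen-sulfur link is drawn single on this side. S7 has lost C5, and no stereocentre is drawn there. In the three-carbon unit, C3-C4 drops to a single bond and C4-C5 rises to a double bond, which makes C5 the methylene end. The unit is attached through opposite ends on the two sides: through C5 to S7 in the reactant and through C3 to N1 in the product.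

The level is B3LYP-D3(BJ)/def2-SVP in the gas phase, for geometries and harmonic frequencies too; the two reaction energies told here are taken between the reactant and the product, each at its lowest located minimum, as the product side's energy less the reactant side's; in this class one molecule becomes another. This step's reaction energy: -28.2 kcal/mol in electronic energy, -27.1 kcal/mol with zero-point energy; the correction is +1.1 kcal/mol. Zero-point energy is what vibrations hold even at absolute zero, and the correction is its change from the reactant side to the product side; as many molecules leave as entered, and what changes is how stiff the vibrations are. Whatever the class, over 17,607 computed steps in which one molecule becomes another, the largest with 26 non-hydrogen atoms, 0.0 kcal/mol is the median correction, and from -0.9 kcal/mol to +1.9 kcal/mol lie four in five; without a class to go by, the rule by the count of molecules gives the estimate: the electronic reaction energy itself, with a margin of 1.9 kcal/mol. The 70 steps counted for this class have their median correction at +1.1 kcal/mol, and four in five of the corrections lie between +0.6 kcal/mol and +1.3 kcal/mol; this step's own correction lies inside that range. On a further step of the class the estimate of the reaction energy with zero-point energy is its electronic reaction energy plus 1.1 kcal/mol, with a margin of 0.5 kcal/mol, that range's farthest reach from its median, which covers at least four in five of the counted steps; it is the correction's spread that the margin measures: how accurate the reaction energy is at this level is another matter. This step by the count of molecules: -28.2 kcal/mol unchanged, against -27.1 kcal/mol from the calculation, a gap of 1.1 kcal/mol, inside the count's margin of 1.9 kcal/mol. With the class's median, -28.2 kcal/mol plus 1.1 kcal/mol, the estimate for this step, -27.1 kcal/mol, meets the computed value to the tenth; the nearer estimate is the class's. The def2-SVP basis is too small for the bonds of oxidised sulfur. On the same geometries the more reliable ωB97M-V/def2-TZVP gives this step an electronic reaction energy of -21.4 kcal/mol.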